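`Fc1ccc([N:5]=[N+:4]=[N-:3])cc1.COC[CH:9]=[CH2:6]`

I start with the ring. Five atoms take part: N3, N4 and N5 of the azide, C6 and C9 of the alkene. I write the whole change down as `Fc1ccc([N:5]=[N+:4]=[N-:3])cc1.COC[CH:9]=[CH2:6]>>COC[C@H:9]1[N:3]=[N:4][N:5](c2ccc(F)cc2)[CH2:6]1`.

Now the partners. The azide is `Fc1ccc([N:5]=[N+:4]=[N-:3])cc1`. N5 carries the fluorophenyl ring. N4 sits in the middle with the formal positive charge. N3 is the terminal nitrogen with the formal negative charge. The alkene is `COC[CH:9]=[CH2:6]`. C6 is the methylene end. C9 bears the methoxymethyl group.

Which bonds must change? I read them off the product, `COC[C@H:9]1[N:3]=[N:4][N:5](c2ccc(F)cc2)[CH2:6]1`. N5-C6 forms. N3-C9 forms. These two close the ring of the product, which has five members as drawn. C6-C9 drops to a single bond. N5-N4 drops to a single bond. N3 and N4 are still joined by a double bond in the drawn product, and I give that bond no word of my own. C9 becomes a stereocentre in the product. That is all the drawing tells me.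

My questions are these. Where do the atoms stand near the start of the stretch in which the bonds change? How high is the top, and where on that stretch does it lie? Does the change run in one stage or in several? What is left to do near the product end?

I need conventions to go on. For the bonds, the bond orders are of Wiberg's kind, in the IAO basis and the charges are IAO charges. For the heights, energies are given in electronic energy at B3LYP-D3(BJ)/def2-SVP in the gas phase, unless something else is named, and a barrier is counted from the complex of the two partners.

I go to the reactant end and look at the two gaps, nitrogen to carbon, on each side of the ring. There, at 4% of the stretch of the path in which the bonds change the electronic energy at B3LYP-D3(BJ)/def2-SVP in the gas phase is 9.9 kcal/mol above the complex of the two partners, with N5-C6 at 2.50 Å (bond order 0.06), N3-C9 at 2.56 Å (0.06).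

Next I want the top of the path. I ask for its height. The calculation gives a barrier in electronic energy above the complex of the two partners at B3LYP-D3(BJ)/def2-SVP in the gas phase that comes to 19.1 kcal/mol. A second treatment of the same geometry yields a barrier in electronic energy above the complex of the two partners at ωB97M-V/def2-TZVP//B3LYP-D3(BJ)/def2-SVP in the gas phase that comes to 23.1 kcal/mol.

Where is that top? I find that the transition state lies at 42% of the stretch of the path in which the bonds change. I keep my eye on the same two gaps at that place, where at 42% of the stretch of the path in which the bonds change the electronic energy at B3LYP-D3(BJ)/def2-SVP in the gas phase is 19.1 kcal/mol above the complex of the two partners, with N5-C6 at 2.15 Å (bond order 0.33), N3-C9 at 2.13 Å (0.36). As for its character, judged by how far the bond changes have come, the transition state is early.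

Now the course of the two new bonds. I take each by its own mark on the path. On the aryl-bearing side, N5-C6 is half changed at 55% of the stretch of the path in which the bonds change. On the terminal side, N3-C9 is half changed at 52% of that stretch.

How many stages are there? Here along the path the bonds change in one stage.

I move on past the top, toward the product. What remains open is how close the ring is to its final form and what the energy is there. I look once again at the two nitrogen-carbon distances and their bond orders. Near the product end, at 77% of the stretch of the path in which the bonds change the electronic energy at B3LYP-D3(BJ)/def2-SVP in the gas phase is 4.3 kcal/mol above the complex of the two partners, with N5-C6 at 1.80 Å (bond order 0.74), N3-C9 at 1.77 Å (0.78).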